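Student: What barrier does the calculation give for `C1CC1C(C1CC1)=[S:5].C[C:3](=[O:7])[O:2][OH:4]>>C1CC1C(C1CC1)=[S:5]=[O:4].C[C:3]([OH:7])=[O:2]`, and how far does that number depend on the level of theory?

Tutor: Begin with the bonds. S5-O4 and H4-O7 have to form, and O4-H4 and O4-O2 have to break. Look at where that puts the atoms. In the peracid `C[C:3](=[O:7])[O:2][OH:4]`, O4 stands between O2 and H4; in the product `[O:4]=[S:5]=C(C1CC1)C1CC1` it stands on S5, and H4 has gone over to O7 in the product `C[C:3](=[O:2])[OH:7]`. Both O2 and O7 are bonded to C3, which also carries a methyl group. O2-C3 rises to a double bond, and C3-O7 drops to a single bond. In the other reactant, `[S:5]=C(C1CC1)C1CC1`, S5 is double-bonded to a carbon bearing two three-membered rings, and that carbon keeps both rings in the drawing.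

As drawn, from left to right, this step is an oxidation of a thiocarbonyl compound at sulfur to a sulfine (a thiocarbonyl oxide) by a peracid.

Three things are open. How high is the saddle point above the two separated molecules? How large is the energy difference between the two sides? And how far do those two numbers differ from one level to another?

Keep one thing in mind about the geometries: the saddle point and the minima on both sides were optimised at B3LYP-D3(BJ)/def2-SVP, and every other level below is a single point on those geometries. What follows is electronic energy at B3LYP-D3(BJ)/def2-SVP in the gas phase wherever nothing else is named, with each barrier counted from the separated molecules. For the saddle point, the calculation finds a barrier of 5.4 kcal/mol in electronic energy above the separated molecules at B3LYP-D3(BJ)/def2-SVP in the gas phase. From one side of the step to the other comes a reaction energy in electronic energy between the separate, relaxed molecules of the two sides at B3LYP-D3(BJ)/def2-SVP in the gas phase that comes to -35.1 kcal/mol.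

Now keep the functional and the dispersion term, and exchange only the basis set. What does the saddle point come to then? The calculation arrives at a barrier of 5.0 kcal/mol in electronic energy above the separated molecules at B3LYP-D3(BJ)/6-31G(d)//B3LYP-D3(BJ)/def2-SVP in the gas phase. For the two sides there is a reaction energy in electronic energy between the separate, relaxed molecules of the two sides at B3LYP-D3(BJ)/6-31G(d)//B3LYP-D3(BJ)/def2-SVP in the gas phase that comes to -33.0 kcal/mol. In electronic energy in the gas phase, the change from B3LYP-D3(BJ)/def2-SVP to B3LYP-D3(BJ)/6-31G(d)//B3LYP-D3(BJ)/def2-SVP moves the barrier, counted from the separated molecules, by 0.4 kcal/mol, which counts as about the same.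

Next, leave that basis set as it is and take the dispersion term out of the level. The step now shows a barrier of 8.4 kcal/mol in electronic energy above the separated molecules at B3LYP/6-31G(d)//B3LYP-D3(BJ)/def2-SVP in the gas phase. Across the two sides stands a reaction energy in electronic energy between the separate, relaxed molecules of the two sides at B3LYP/6-31G(d)//B3LYP-D3(BJ)/def2-SVP in the gas phase that comes to -32.4 kcal/mol. In electronic energy in the gas phase, the change from B3LYP-D3(BJ)/def2-SVP to B3LYP/6-31G(d)//B3LYP-D3(BJ)/def2-SVP raises the barrier, counted from the separated molecules, by 3.0 kcal/mol.

A different functional comes next, with the basis set of the geometry's own level and the dispersion term back in place. Which barrier belongs to it? Here we have a barrier of 9.6 kcal/mol in electronic energy above the separated molecules at PBE0-D3(BJ)/def2-SVP//B3LYP-D3(BJ)/def2-SVP in the gas phase. Beside it stands a reaction energy in electronic energy between the separate, relaxed molecules of the two sides at PBE0-D3(BJ)/def2-SVP//B3LYP-D3(BJ)/def2-SVP in the gas phase that comes to -36.0 kcal/mol. In electronic energy in the gas phase, the change from B3LYP-D3(BJ)/def2-SVP to PBE0-D3(BJ)/def2-SVP//B3LYP-D3(BJ)/def2-SVP raises the barrier, counted from the separated molecules, by 4.2 kcal/mol.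

Last comes a third functional, taken with two basis sets in turn. Which barrier belongs to M06-2X/6-31G(d)? The calculation yields a barrier of 19.9 kcal/mol in electronic energy above the separated molecules at M06-2X/6-31G(d)//B3LYP-D3(BJ)/def2-SVP in the gas phase. Next to that barrier stands a reaction energy in electronic energy between the separate, relaxed molecules of the two sides at M06-2X/6-31G(d)//B3LYP-D3(BJ)/def2-SVP in the gas phase that comes to -31.7 kcal/mol. In electronic energy in the gas phase, the change from B3LYP-D3(BJ)/def2-SVP to M06-2X/6-31G(d)//B3LYP-D3(BJ)/def2-SVP raises the barrier, counted from the separated molecules, by 14.5 kcal/mol.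

And with the basis set exchanged, which values appear for M06-2X/def2-TZVP? This single point carries a barrier of 20.5 kcal/mol in electronic energy above the separated molecules at M06-2X/def2-TZVP//B3LYP-D3(BJ)/def2-SVP in the gas phase. The two sides come out with a reaction energy in electronic energy between the separate, relaxed molecules of the two sides at M06-2X/def2-TZVP//B3LYP-D3(BJ)/def2-SVP in the gas phase that comes to -46.1 kcal/mol. In electronic energy in the gas phase, the change from B3LYP-D3(BJ)/def2-SVP to M06-2X/def2-TZVP//B3LYP-D3(BJ)/def2-SVP raises the barrier, counted from the separated molecules, by 15.1 kcal/mol. Outside that comparison, ωB97M-V/def2-TZVP, which benchmarks usually find more accurate, gives this step a barrier of 17.1 kcal/mol and a reaction energy of -46.2 kcal/mol on the same geometries.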